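`COC(OC)[C:5](=[C:4]=[O:3])[C:6](C)=[O:7].[CH2:10]=[O:9]`

Let me fix what both reactions share. I have a ketene carbon, C4, double-bonded to O3 and to C5. C5 also carries an acetyl group, with C6 as its carbonyl carbon and O7 as its oxygen. The partner is formaldehyde, with C10 double-bonded to O9. I write out the dimethoxymethyl member: `COC(OC)[C:5](=[C:4]=[O:3])[C:6](C)=[O:7].[CH2:10]=[O:9]>>COC(OC)[C:5]1=[C:6](C)[O:7][CH2:10][O:9][C:4]1=[O:3]`. Now the 3-pyridyl member: `C[C:6](=[O:7])[C:5](c1cccnc1)=[C:4]=[O:3].[CH2:10]=[O:9]>>C[C:6]1=[C:5](c2cccnc2)[C:4](=[O:3])[O:9][CH2:10][O:7]1`.

I read the bonds off the drawings. O7-C10 forms. C4-O9 forms. C6-C5 rises to a double bond. C5-C4, O7-C6 and C10-O9 each drop to a single bond. The product as drawn has a six-membered ring.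

What differs? One group, the one on C5. C5 forms no new bond itself. It sits next to C4, which takes a new bond, and next to C6, the other end of the new double bond.

I put my questions. How high is the barrier in each member? How far have the new bonds come at each transition state? How evenly do they change?

I settle the convention for energies now: the level is ωB97M-V/def2-TZVP//B3LYP-D3(BJ)/def2-SVP in the gas phase and the energies are given in electronic energy, unless something else is named; a barrier is counted from the separated molecules. With the group on C5 swapped, going from the 3-pyridyl member to the dimethoxymethyl member raises the barrier in electronic energy above the separated molecules at ωB97M-V/def2-TZVP//B3LYP-D3(BJ)/def2-SVP in the gas phase by 1.4 kcal/mol, from 4.8 kcal/mol to 6.2 kcal/mol.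

On to the transition states. I need one more convention: charges are IAO charges and bond orders are Wiberg bond orders in the IAO basis, at B3LYP-D3(BJ)/def2-SVP. The group stands on C5, next to C4. The new bond at C4 is C4-O9, and the other new bond is O7-C10.

Are these two equally far along in the 3-pyridyl member? At the transition state of the 3-pyridyl member, O7-C10 and C4-O9 are about equally far along. How far have they come in each member? The mean share of their change in bond order that the two forming bonds have made at the transition state of the dimethoxymethyl member, 26%, is larger than that at the transition state of the 3-pyridyl member, 17%. Where on the path do the transition states lie? The transition state is early in both members. How evenly do the two bonds change? The synchronicity at the transition state of the 3-pyridyl member, 0.98, is larger than that at the transition state of the dimethoxymethyl member, 0.90.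

Now the atoms. O9 is the oxygen that C4 takes up. What charge does it carry? The charge on O9 at the transition state of the 3-pyridyl member, -0.40 e, is more positive than that at the transition state of the dimethoxymethyl member, -0.43 e. I take the other reacting atoms in one go: the two members are about the same in the charge on O7, the charge on C4 and the charge on C10, all at the transition state.

Where does each step end? The reaction energy in electronic energy between the separate, relaxed molecules of the two sides at ωB97M-V/def2-TZVP//B3LYP-D3(BJ)/def2-SVP in the gas phase for the 3-pyridyl member, -37.5 kcal/mol, is lower than that for the dimethoxymethyl member, -35.4 kcal/mol.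

I close with the barrier once more: the barrier in electronic energy above the separated molecules at B3LYP-D3(BJ)/def2-SVP in the gas phase for the 3-pyridyl member, 1.2 kcal/mol, and that for the dimethoxymethyl member, 0.9 kcal/mol, are about the same.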